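Faced with `c1ccc(Cc2cc[n:1][c:5]([N:3]=[N+:6]=[N-:9])c2)cc1>>c1ccc(Cc2cc[n:1]3[n:9][n:6][n:3][c:5]3c2)cc1`, the forecaster pictured the azide on C5 bending back until its end nitrogen N9 could reach the ring nitrogen N1.

As drawn, from left to right, this step is an azide-tetrazole ring closure.

What can be read off the drawing is plain. C5 carries a chain of three nitrogens, N3, N6 and N9, and N1 is the ring atom next to C5. The one new bond as drawn is N1-N9, and nothing breaks. A five-membered ring closes onto the six-membered ring of the reactant. A benzyl group stands on the ring carbon opposite N1. What the drawing cannot tell is how high the climb is, how long the new bond is at the top, and where on the path that top lies.

The forecaster reasoned that the azide must turn so that N9 faces N1, and it thought part of the barrier would be the price of that turn. The ring should resist giving the lone pair of N1 to a new bond, and that resistance was expected to keep the barrier from being any lower. The forecaster assumed that the benzyl group would ease the attack only slightly because it stands remote from N1. The forecaster pictured N1-N9 at the transition state as still stretched, well beyond the finished bond yet inside the nonbonded separation of the reactant. That position should put the transition state centrally along the coordinate. The forecaster concluded on a figure for the barrier and a figure for that distance.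

Before any energy can be weighed, its terms must be clear: unless something else is named, an energy here is a free energy (harmonic, 1 atm) at B3LYP-D3(BJ)/def2-TZVP on geometries from B3LYP-D3(BJ)/def2-SVP in the gas phase, and a barrier is counted from the reactant at its lowest located minimum. Is there a true saddle point between the two structures? The calculation finds one with a single imaginary frequency of 269i cm-1, and the path runs in one stage.

How high does that saddle point stand? The climb comes out as a 20.7 kcal/mol barrier in free energy (harmonic, 1 atm) above the reactant at its lowest located minimum at B3LYP-D3(BJ)/def2-TZVP//B3LYP-D3(BJ)/def2-SVP in the gas phase. The blind forecast of 22.0 kcal/mol for the barrier in free energy (harmonic, 1 atm) above the reactant at its lowest located minimum at B3LYP-D3(BJ)/def2-TZVP//B3LYP-D3(BJ)/def2-SVP in the gas phase lies 1.3 kcal/mol over the calculated value and counts as a hit. Across the step as a whole the calculation has a reaction energy of 3.5 kcal/mol in free energy (harmonic, 1 atm) between the separate, relaxed molecules of the two sides at B3LYP-D3(BJ)/def2-TZVP//B3LYP-D3(BJ)/def2-SVP in the gas phase.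

What is the distance across the new bond at the top? The yardstick is N1-N9 at 1.35 Å at the product end of the path; the saddle point itself has N1-N9 at 1.99 Å at the transition state. The forecast of 2.05 Å for N1-N9 is 0.06 Å longer than the calculated value and counts as a hit.

The electrons come next, and with them the terms: by bond order is meant the Wiberg bond order in the IAO basis, by charge the IAO charge, at B3LYP-D3(BJ)/def2-SVP. What happens on the two atoms of the new bond? One end carries N1 with a charge of -0.32 e at the reactant end of the path and N1 with a charge of -0.19 e at the transition state. The other end carries N9 with a charge of -0.13 e at the reactant end of the path and N9 with a charge of -0.07 e at the transition state.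

And the bonds themselves? The optimised structure has N1-N9 with a bond order of 0.44, C5-N3 with a bond order of 1.18 and N6-N9 with a bond order of 2.10. N1-N9 has covered 36% of the way to its product bond order.

As for the place of the saddle point on the path, the blind forecast that the transition state would be central does not hold: this is an early transition state. For steps of this kind the more reliable ωB97M-V/def2-TZVP puts the reaction energy about 6 kcal/mol lower than B3LYP-D3(BJ)/def2-TZVP does, which would make it about -2 kcal/mol in free energy for this step. Whether the step is uphill or downhill therefore depends on the level.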